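`C[C@@H:5]1[O:1][CH:2]=[C:3]1c1ccc([N+](=O)[O-])cc1`

O1-C5 breaks, O1-C2 rises to a double bond, C3-C5 rises to a double bond, and C2-C3 drops to a single bond. These four bonds make up the whole change: each pair of atoms bonded in the product is already bonded in the reactant, and the ring loses one of its links. The reactant, `C[C@@H]1OC=C1c1ccc([N+](=O)[O-])cc1`, contains a four-membered ring of one oxygen atom and three carbon atoms, with one carbon-carbon double bond inside the ring. In the labelled form, `C[C@@H:5]1[O:1][CH:2]=[C:3]1c1ccc([N+](=O)[O-])cc1`, the ring runs from O1 to C2, on to C3 and C5, and back to O1. O1 carries no substituent. C2 carries one hydrogen atom. C3 carries no hydrogen; its substituent is a para-nitrophenyl group, a benzene ring with the nitro group opposite the point of attachment. C5 carries a methyl group and a hydrogen atom, and it is the stereocentre of the reactant. With the ring opened, the product, `C/[CH:5]=[C:3](/c1ccc([N+](=O)[O-])cc1)[CH:2]=[O:1]`, has an open chain from O1 to the methyl group. O1 and C2 now form an aldehyde group, and C2 keeps its hydrogen atom. C3 is an alkene carbon that bears the para-nitrophenyl group and this aldehyde group. C5 is the other alkene carbon and keeps its methyl group and its hydrogen atom, so the stereocentre of the reactant is gone and a stereogenic double bond stands in its place. As drawn, the methyl group and the aldehyde group lie on the same side of that double bond, and the para-nitrophenyl group lies on the other side. Every substituent stays on the atom that bore it in the reactant.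

30 reactions that we have computed ourselves make up a card of this reaction's class: each, as drawn, a four-electron ring opening of a 2H-oxete, each with a path that joins its two ends; all of them are computed here along the path that forms the new stereogenic double bond in the (Z) form, and have an aryl or hetaryl group as their varied group. A barrier counts from the minimum at the reactant end of the path; all energies are electronic, at ωB97M-V/def2-TZVP//B3LYP-D3(BJ)/def2-SVP in the gas phase. From 26.4 kcal/mol to 31.3 kcal/mol run the middle eight tenths of the card's barriers; the median of all is 29.4 kcal/mol. The card's test on itself: each member is left out in turn and given the median of the others; the mean absolute error is 1.8 kcal/mol, and 53% of the estimates lie within two kcal/mol. Made without this reaction, the estimate is 29.3 kcal/mol. The calculation gives a barrier of 31.3 kcal/mol. Among the card's barriers this one lies at the upper edge of the span that holds eight of ten. At 2.0 kcal/mol too low, the estimate's miss is about as large as the card's mean error of 1.8 kcal/mol. At the saddle point, O1-C5: between 2.04 Å and 2.08 Å in eight of ten of the card's reactions, 2.06 Å by the card's estimate, 2.06 Å in the calculation. The saddle point is central, judged by how far the bond changes have come.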